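`C[C@:2]1([CH:8]=O)[CH:5]=[CH:3][CH:1]=[C:4]1c1ccc(Cl)cc1`

On the five-membered ring of the reactant, C2 carries both a methyl group and a formyl group, whose carbon is C8. Its neighbour C4 carries a chlorophenyl group, and its other neighbour, C5, carries a single hydrogen. The reaction as drawn is `C[C@:2]1([CH:8]=O)[CH:5]=[CH:3][CH:1]=[C:4]1c1ccc(Cl)cc1>>C[C:2]1=[C:4](c2ccc(Cl)cc2)[CH:1]=[CH:3][C@@H:5]1[CH:8]=O`.

Where does the formyl group go? Reading the two sides, it moves from C2 to C5, and the methyl group stays on C2. C8-C5 forms and C8-C2 breaks. The ring bonds answer in turn: C2-C4 rises to a double bond, and so does C3-C1, while C5-C3 drops to a single bond, and so does C1-C4. The step drawn here, read from left to right, is a [1,5]-sigmatropic shift of an acyl group around a cyclopentadiene ring.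

How high is the saddle point between these two structures? The saddle point and the minima on both sides were optimised at B3LYP-D3(BJ)/def2-SVP. Energies are given in electronic energy at B3LYP-D3(BJ)/def2-SVP in the gas phase, unless something else is named, and a barrier is counted from the reactant at its lowest located minimum. For this shift of the formyl group, the calculation gives a barrier in electronic energy above the reactant at its lowest located minimum at B3LYP-D3(BJ)/def2-SVP in the gas phase that comes to 15.3 kcal/mol.

What do single points on those same geometries give for the barrier? The first of them changes both functional and basis set, and it gives a barrier in electronic energy above the reactant at its lowest located minimum at M06-2X/6-31G(d)//B3LYP-D3(BJ)/def2-SVP in the gas phase that comes to 14.3 kcal/mol. The second changes both once again, and the step then has a barrier in electronic energy above the reactant at its lowest located minimum at ωB97X-D/def2-SVP//B3LYP-D3(BJ)/def2-SVP in the gas phase that comes to 15.5 kcal/mol. The third keeps that functional and takes a new basis set, which gives a barrier in electronic energy above the reactant at its lowest located minimum at ωB97X-D/def2-TZVP//B3LYP-D3(BJ)/def2-SVP in the gas phase that comes to 14.9 kcal/mol.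

And how do the two sides of the reaction stand against each other? On the geometry's own terms the step has a reaction energy of 1.2 kcal/mol in electronic energy between the separate, relaxed molecules of the two sides at B3LYP-D3(BJ)/def2-SVP in the gas phase. The single points, in the same order, give a reaction energy of 1.0 kcal/mol in electronic energy between the separate, relaxed molecules of the two sides at M06-2X/6-31G(d)//B3LYP-D3(BJ)/def2-SVP in the gas phase, a reaction energy of 0.5 kcal/mol in electronic energy between the separate, relaxed molecules of the two sides at ωB97X-D/def2-SVP//B3LYP-D3(BJ)/def2-SVP in the gas phase and a reaction energy of -0.4 kcal/mol in electronic energy between the separate, relaxed molecules of the two sides at ωB97X-D/def2-TZVP//B3LYP-D3(BJ)/def2-SVP in the gas phase.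

One question is left: how far does the barrier move between the level of the geometry and each of the two single points that share a functional? Going from B3LYP-D3(BJ)/def2-SVP to ωB97X-D/def2-SVP//B3LYP-D3(BJ)/def2-SVP, in electronic energy in the gas phase, moves the barrier, counted from the reactant at its lowest located minimum, by 0.2 kcal/mol, which counts as about the same. Going from B3LYP-D3(BJ)/def2-SVP to ωB97X-D/def2-TZVP//B3LYP-D3(BJ)/def2-SVP, in electronic energy in the gas phase, moves the barrier, counted from the reactant at its lowest located minimum, by 0.4 kcal/mol, which counts as about the same.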